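At the reactant end of the path, before any bond has started to change, there is one molecule, `C[Si](C)(C)C[CH2:8][CH2:3][Se@:9](C)=[O:6]`, whose plain structure is `C[Se@](=O)CCC[Si](C)(C)C`. Reading outward from the selenium, Se9 is bonded to a methyl group, to O6 by a bond drawn double, and to C3. The selenium is drawn as a stereocentre. C3 is a methylene carbon and bears two hydrogens beside its bond to Se9. It is joined to C8, also a methylene carbon, and one of the two hydrogens on C8 is here called H8. The remaining substituent on C8 is a methylene group that bears a trimethylsilyl group, so the silicon stands two bonds from C8.

The step as drawn is `C[Si](C)(C)C[CH2:8][CH2:3][Se@:9](C)=[O:6]>>C[Se:9][OH:6].C[Si](C)(C)C[CH:8]=[CH2:3]`. As drawn, from left to right, this step is a selenoxide syn elimination.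

One molecule gives two. The first product is `C[Se:9][OH:6]`, in which O6 is bonded to Se9 and to the former H8, and Se9 bears the methyl group. The second product is the alkene `[CH2:3]=[CH:8]C[Si](C)(C)C`, in which C3 is a methylene end and C8 bears one hydrogen and the methylene group with the trimethylsilyl group on it.

Between these ends, one bond forms and two break. H8-O6 forms. H8-C8 breaks. C3-Se9 breaks. C8-C3 rises to a double bond, and Se9-O6 drops to a single bond. H8 thus passes from carbon to oxygen, and the selenium and its oxygen leave the carbon chain as one unit. Five atoms take part in these changes: H8, C8, C3, Se9 and O6. No bond to silicon stands among those that change. The methyl group on Se9 stays in place from one end of the step to the other.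

Counted from the minimum at the reactant end of the path, the energies are electronic, at B3LYP-D3(BJ)/def2-SVP in the gas phase; how far a bond has come is measured by the share made of its change in Wiberg bond order from end to end of the path. 18.7 kcal/mol is the barrier, -7.7 kcal/mol the reaction energy. At the saddle point H8-O6 measures 1.31 Å (bond order 0.39), H8-C8 measures 1.31 Å (bond order 0.49) and C3-Se9 measures 2.50 Å (bond order 0.45). At the saddle point the three forming and breaking bonds have come 47% of their way on the mean; its class, 35 steps computed alike, has a median of 46%, with eight of ten from 44% to 48%: this step lies at the upper edge of that span, within a point of its end. Halved at the median of their reaction energies, -6.7 kcal/mol, these steps show a median of 46% at the saddle points of the more downhill half and of 47% in the other half: within a point of each other: in this class the two halves do not part; this step is of the more downhill half. Three classes computed alike, in the order of their median reaction energies, each with that median and with the median of how far the bonds have come at its saddle points: an uncatalysed four-centre hydrosilylation of a carbonyl group, 32 steps: -36.1 kcal/mol, 42%; this step's class, 35 steps: -6.7 kcal/mol, 46%; a [1,5]-sigmatropic hydrogen shift, 528 steps: -3.2 kcal/mol, 49%. Eight of ten or more of the steps of this step's class keep within 2 points of its median; allow for as much on a next step of the class. B3LYP-D3(BJ)/def2-SVP puts this step's barrier too low: on the same geometries ωB97M-V/def2-TZVP gives 27.5 kcal/mol.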